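`CS[C:6](=[S:2])[O:8][C@@H:7]1C(=O)CCC[CH2:4]1`

The ring of six atoms in which the bonds change passes through S2, C6, O8, C7, C4 and H4 in this reaction: `CS[C:6](=[S:2])[O:8][C@@H:7]1C(=O)CCC[CH2:4]1>>CS[C:6]([SH:2])=[O:8].O=C1CCC[CH:4]=[CH:7]1`. As drawn, from left to right, this step is a Chugaev elimination. The left side is one molecule, built on a cyclohexanone ring. The ring carbon C7 stands beside the ketone carbonyl, is a stereocentre as drawn, and carries O8. O8 links the ring to C6, a carbon outside the ring. S2 is a thione sulfur, double-bonded to C6, and a methylthio group sits on the same carbon. C4 is the ring carbon on the other side of C7 from the ketone carbonyl, and it carries H4. The right side is two separate molecules. One is cyclohexenone, the ring of the reactant with a double bond between C4 and C7, beside the ketone carbonyl, and with no stereocentre left. The other is a small molecule in which C6 is a carbonyl carbon, with O8 as its carbonyl oxygen, and carries the methylthio group and a thiol group made up of S2 and the former H4. H4-S2 is a new bond on the product side. H4-C4 breaks, and C7-O8 breaks as well. C4-C7 rises to a double bond, O8-C6 rises to a double bond, and C6-S2 drops to a single bond. A reaction energy here is the product side's energy less the reactant side's, taken between the separate, relaxed molecules of the two sides; geometries, harmonic frequencies and energies are all computed at B3LYP-D3(BJ)/def2-SVP in the gas phase; in this class one molecule becomes two. The electronic reaction energy of this step, 9.7 kcal/mol, becomes 4.9 kcal/mol with zero-point energy: the correction amounts to -4.8 kcal/mol. Splitting one molecule into two turns some vibrations into free motion; each vibration holds zero-point energy even at absolute zero, and the product side carries less of that energy. For the 8,144 computed steps of whatever class in which one molecule becomes two, the largest with 24 non-hydrogen atoms, the correction has a median of -3.8 kcal/mol, and four in five lie between -5.0 kcal/mol and -2.4 kcal/mol; where no class is known, take 3.8 kcal/mol off the electronic reaction energy and keep a margin of 1.4 kcal/mol. In this one class 152 steps are counted: median correction -5.0 kcal/mol, four fifths of them between -5.5 kcal/mol and -4.5 kcal/mol; this step's own correction lies inside that range. To estimate the reaction energy with zero-point energy of a further step of this class, take 5.0 kcal/mol off its electronic reaction energy and allow 0.5 kcal/mol (how far that range reaches from its median); it is the correction's spread that the margin measures: how accurate the reaction energy is at this level is another matter. Worked on this step, the rule by the count of molecules gives 5.9 kcal/mol; computed: 4.9 kcal/mol; 1.0 kcal/mol apart, inside the count's margin of 1.4 kcal/mol. The class's rule, worked likewise: 9.7 kcal/mol less 5.0 kcal/mol gives 4.7 kcal/mol, 0.2 kcal/mol from the computed 4.9 kcal/mol, inside the class's margin of 0.5 kcal/mol; of the two the class's rule lands nearer.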